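Let us put the step on the board: `Fc1ccccc1[C:5]#[N+:8][S-:3].CS[CH:4]=[CH2:7]>>CS[C@H:4]1[S:3][N:8]=[C:5](c2ccccc2F)[CH2:7]1`. Two bonds have to be made, C5-C7 and S3-C4, and as drawn nothing has to break outright. C7-C4 drops to a single bond. C5-N8 is drawn as a triple bond on the left and as a double bond on the right.

As drawn, from left to right, this step is a 1,3-dipolar cycloaddition of a nitrile sulfide to an alkene.

Now the partners. In `Fc1ccccc1[C:5]#[N+:8][S-:3]` the chain runs from C5 through N8 to S3, with a formal plus on N8 and a formal minus on S3, and a fluorophenyl group stands on C5. In `[CH2:7]=[CH:4]SC` a methylthio group stands on C4, and C7 is the methylene end. Each end of the chain bonds to one end of the alkene, so a five-membered ring closes, with the methylthio group on C4 and the fluorophenyl group on C5.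

The saddle point and the minima on both sides were optimised at B3LYP-D3(BJ)/def2-SVP, in gas phase. Every other level we discuss today is a single point on those structures. Two questions stand open. How high is the saddle point at the level of the optimisation? And what barrier and what reaction energy does each of the other levels give for this one step?

Before we write any energy down, one convention: barriers are counted from the separated molecules; unless something else is named they are given in electronic energy, in the gas phase, at B3LYP-D3(BJ)/def2-SVP.

We start with a barrier of 4.5 kcal/mol in electronic energy above the separated molecules at B3LYP-D3(BJ)/def2-SVP in the gas phase. Beside it we write a reaction energy of -45.1 kcal/mol in electronic energy between the separate, relaxed molecules of the two sides at B3LYP-D3(BJ)/def2-SVP in the gas phase.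

We turn to the level that leaves the dispersion term out. The board now gets a barrier of 13.5 kcal/mol in electronic energy above the separated molecules at B3LYP/def2-SVP//B3LYP-D3(BJ)/def2-SVP in the gas phase. Under it goes a reaction energy of -34.9 kcal/mol in electronic energy between the separate, relaxed molecules of the two sides at B3LYP/def2-SVP//B3LYP-D3(BJ)/def2-SVP in the gas phase. At B3LYP-D3(BJ)/def2-SVP, in electronic energy, the D3(BJ) dispersion term lowers the barrier, counted from the separated molecules, by 9.0 kcal/mol.

Let us take up the next name on our list. Here the calculation has a barrier of 4.3 kcal/mol in electronic energy above the separated molecules at PBE0-D3(BJ)/def2-SVP//B3LYP-D3(BJ)/def2-SVP in the gas phase. For the whole step we note a reaction energy of -54.1 kcal/mol in electronic energy between the separate, relaxed molecules of the two sides at PBE0-D3(BJ)/def2-SVP//B3LYP-D3(BJ)/def2-SVP in the gas phase. In electronic energy in the gas phase, the change from B3LYP-D3(BJ)/def2-SVP to PBE0-D3(BJ)/def2-SVP//B3LYP-D3(BJ)/def2-SVP moves the barrier, counted from the separated molecules, by 0.2 kcal/mol, which counts as about the same.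

One name remains on the board. For it we write a barrier of 9.2 kcal/mol in electronic energy above the separated molecules at ωB97X-D/def2-SVP//B3LYP-D3(BJ)/def2-SVP in the gas phase. The whole step stands at a reaction energy of -51.3 kcal/mol in electronic energy between the separate, relaxed molecules of the two sides at ωB97X-D/def2-SVP//B3LYP-D3(BJ)/def2-SVP in the gas phase. In electronic energy in the gas phase, the change from B3LYP-D3(BJ)/def2-SVP to ωB97X-D/def2-SVP//B3LYP-D3(BJ)/def2-SVP raises the barrier, counted from the separated molecules, by 4.7 kcal/mol.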